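The bonds to be made in `C[C:3](=[O:5])[C:1](C1CCC1)=[C:2]=[O:8].[CH2:6]=[O:4]>>C[C:3]1=[C:1](C2CCC2)[C:2](=[O:8])[O:4][CH2:6][O:5]1` are O5-C6 and C2-O4, and what is given up lies in the double bonds O5-C3, C1-C2 and C6-O4. As drawn, from left to right, this step is a [4+2] cycloaddition of an alpha-oxoketene with a carbonyl compound to a 1,3-dioxin-4-one. The alpha-oxoketene, `C[C:3](=[O:5])[C:1](=[C:2]=[O:8])C1CCC1`, carries a methyl group and the carbonyl oxygen O5 at C3, and C3 is joined by a single bond to C1. C1 bears the cyclobutyl group and is double-bonded to C2, the ketene carbon, which is double-bonded to O8. Formaldehyde, `[CH2:6]=[O:4]`, brings the methylene end C6 and the carbonyl oxygen O4. O5 forms a new bond to C6, and O4 forms a new bond to C2. O5-C3, C1-C2 and C6-O4 each drop to a single bond, and C3-C1 rises to a double bond. The product, `C[C:3]1=[C:1](C2CCC2)[C:2](=[O:8])[O:4][CH2:6][O:5]1`, has a new six-membered ring with O4 and O5 joined through the methylene C6; C2 now bears O4 beside O8, and the new double bond C3-C1 carries the methyl group at C3 and the cyclobutyl group at C1. Barriers from the separated molecules, in electronic energy, in the gas phase, on geometries optimised at B3LYP-D3(BJ)/def2-SVP. At M06-2X/def2-TZVP this step's barrier is 8.4 kcal/mol, at ωB97M-V/def2-TZVP 6.7 kcal/mol: a move by -1.7 kcal/mol. Eight of ten of the 86 steps of its class computed alike show a move between -2.1 kcal/mol and -0.9 kcal/mol, with a median of -1.4 kcal/mol: this step lies inside that span. What to allow for on a next step of this class computed alike: 0.7 kcal/mol around the barrier at M06-2X/def2-TZVP with the class's median added, as in eight of ten or more of these steps. This step's own two misses: 1.7 kcal/mol with nothing added, 0.3 kcal/mol with the median added (7.0 kcal/mol against 6.7 kcal/mol); the second is within the allowance. This step is itself among the 86 steps counted.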